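`C[N-:7][N+:6]#[C:9]C(F)(F)F.COC(=O)C[C:3]#[CH:2]`

Study notes, one step. Reading the drawing: C9 carries the trifluoromethyl group, N7 carries a methyl group, and N6 stands between them. The formal charges sit on the neighbours N7 (minus) and N6 (plus). On the other partner, C2 is the terminal carbon with its one hydrogen. C3 carries a methylene, and the ester group hangs on that methylene.

The step as drawn: `C[N-:7][N+:6]#[C:9]C(F)(F)F.COC(=O)C[C:3]#[CH:2]>>COC(=O)C[c:3]1[n:7](C)[n:6][c:9](C(F)(F)F)[cH:2]1`.

The step drawn here, read from left to right, is a 1,3-dipolar cycloaddition of a nitrile imine to an alkyne.

Two bonds form, C9-C2 and N7-C3. The product ring holds five atoms: C3, N7, N6, C9 and C2, and neither formal charge remains in the drawing of the product.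

What should this cost, going only by the structures? The forecaster reasoned that both partners must give up some linearity as they bend toward the cyclic transition state. It expected the alkyne's part of that distortion to be appreciable. The trifluoromethyl group should sharpen the electronic match between the partners and pull the barrier down somewhat against an alkyl nitrile imine. For the far end of the path, the forecaster reasoned that trading two pi bonds for two sigma bonds should make the reaction strongly exothermic, and that the new aromatic ring should add stabilisation on top.

Now the calculation. Unless something else is named, an energy here is an electronic energy at ωB97M-V/def2-TZVP on geometries from B3LYP-D3(BJ)/def2-SVP in the gas phase and a barrier is counted from the separated molecules.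

The bare electronic count gives a 6.1 kcal/mol barrier in electronic energy above the separated molecules at ωB97M-V/def2-TZVP//B3LYP-D3(BJ)/def2-SVP in the gas phase. The blind forecast of 13.0 kcal/mol for the barrier in electronic energy above the separated molecules at ωB97M-V/def2-TZVP//B3LYP-D3(BJ)/def2-SVP in the gas phase came out 6.9 kcal/mol too high.

Next, the other kinds of energy for the same saddle point. Zero-point energy is the vibrational energy a molecule keeps even in its lowest state. With it included, the step shows a 6.9 kcal/mol barrier in electronic energy with zero-point energy above the separated molecules at ωB97M-V/def2-TZVP//B3LYP-D3(BJ)/def2-SVP in the gas phase. Enthalpy comes next, with a 6.5 kcal/mol barrier in enthalpy above the separated molecules at ωB97M-V/def2-TZVP//B3LYP-D3(BJ)/def2-SVP in the gas phase. Moving on to free energy, the harmonic treatment yields a 20.7 kcal/mol barrier in free energy (harmonic, 1 atm) above the separated molecules at ωB97M-V/def2-TZVP//B3LYP-D3(BJ)/def2-SVP in the gas phase. Handling the low modes after Grimme yields a 21.1 kcal/mol barrier in free energy (low modes after Grimme, 1 atm) above the separated molecules at ωB97M-V/def2-TZVP//B3LYP-D3(BJ)/def2-SVP in the gas phase. The standard state is the last switch: the harmonic treatment comes to an 18.8 kcal/mol barrier in free energy (harmonic, 1 M) above the separated molecules at ωB97M-V/def2-TZVP//B3LYP-D3(BJ)/def2-SVP in the gas phase, and the Grimme treatment comes to a 19.2 kcal/mol barrier in free energy (low modes after Grimme, 1 M) above the separated molecules at ωB97M-V/def2-TZVP//B3LYP-D3(BJ)/def2-SVP in the gas phase.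

All of these count from the separated molecules. The two partners also form a complex at the reactant end of the path, and that minimum is a second place to start. Counted from that complex, the step has a 12.1 kcal/mol barrier in electronic energy above the complex of the two partners at ωB97M-V/def2-TZVP//B3LYP-D3(BJ)/def2-SVP in the gas phase. With the low modes after Grimme, the free-energy count from the complex comes to a 12.8 kcal/mol barrier in free energy (low modes after Grimme, 1 M) above the complex of the two partners at ωB97M-V/def2-TZVP//B3LYP-D3(BJ)/def2-SVP in the gas phase.

Last question: where does the step lead? The path closes on a reaction energy of -114.4 kcal/mol in electronic energy between the minima at the two ends of the path at ωB97M-V/def2-TZVP//B3LYP-D3(BJ)/def2-SVP in the gas phase. The same two minima show a reaction energy of -110.7 kcal/mol in electronic energy between the minima at the two ends of the path at B3LYP-D3(BJ)/def2-SVP in the gas phase. The separated sides come to a reaction energy of -120.4 kcal/mol in electronic energy between the separate, relaxed molecules of the two sides at ωB97M-V/def2-TZVP//B3LYP-D3(BJ)/def2-SVP in the gas phase. The blind forecast of -78.0 kcal/mol for the reaction energy in electronic energy between the separate, relaxed molecules of the two sides at ωB97M-V/def2-TZVP//B3LYP-D3(BJ)/def2-SVP in the gas phase came out 42.4 kcal/mol too high.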